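On the ketene `CC[CH:1]=[C:6]=O`, an ethyl group and a hydrogen sit on C1, the carbon next to the carbonyl carbon C6, and C6 carries just its oxygen. In the alkene `CCO[CH:9]=[CH2:8]`, an ethoxy group stands on C9, bonded to that carbon through its oxygen, and C9 also holds one hydrogen, while C8 is a methylene end with two hydrogens. The product as drawn is `CCO[C@@H:9]1[C@H:1](CC)[C:6](=O)[CH2:8]1`. The step drawn here, read from left to right, is a [2+2] cycloaddition of a ketene with an alkene to a cyclobutanone. Two bonds form. C1-C9 forms between the ethyl-bearing carbon of the ketene and the ethoxy-bearing carbon of the alkene, and C6-C8 forms between the carbonyl carbon and the methylene end. C1-C6 drops to a single bond, and C8-C9 drops to a single bond. The four carbons C1, C6, C8 and C9 make up the ring of the cyclobutanone, in which C6 stands between C1 and C8 and lies across from C9. The ethyl and ethoxy groups stand on the neighbouring ring carbons C1 and C9, each drawn as a stereocentre with a defined configuration. Barriers are told in electronic energy, at B3LYP-D3(BJ)/def2-SVP; a barrier is counted from the separated molecules; the structures are the gas-phase ones throughout, and a solvent model is laid on them in single-point calculations. For this step a barrier of 13.2 kcal/mol in the gas phase stands beside one of 8.5 kcal/mol in a conductor-like polarizable continuum model of acetonitrile: the change of medium shifts the barrier by -4.7 kcal/mol. With 72 steps of this class counted, the median shift of the barrier is -3.5 kcal/mol; eight of ten lie between -5.8 kcal/mol and -1.8 kcal/mol; this step belongs to those counted and lies within that span. Where a further step of this class comes in, take 3.5 kcal/mol off its barrier in the gas phase to estimate the one in the conductor-like model of acetonitrile, in most cases within 2.3 kcal/mol, the farthest that the span runs from its median; the margin speaks of the shift alone and leaves open whether the continuum model is right; more than half of the median shift is margin here (2.3 kcal/mol of 3.5 kcal/mol): the direction carries to a further step, the size much less so. This step's barrier by the rule is 13.2 kcal/mol less 3.5 kcal/mol, which is 9.7 kcal/mol; computed in the conductor-like model of acetonitrile, the barrier is 8.5 kcal/mol; the two lie 1.2 kcal/mol apart, inside the margin; without the 3.5 kcal/mol of the rule the gap is 4.7 kcal/mol.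

How often such an estimate holds was counted on some computed cases of the class; for further cases it may hold less often.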